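Exam question: in the step `COC(=O)c1ccc(/[N:6]=[C:9](\C)[N-:2][N+:5]#[C:7]C)cc1>>COC(=O)c1ccc(-[n:6]2[c:7](C)[n:5][n:2][c:9]2C)cc1`, which bonds have to be made and which broken, and between which labelled atoms?

The step drawn here, read from left to right, is a ring closure of an N-imidoyl nitrile imine to a 4H-1,2,4-triazole.

Answer: one bond has to be made, C7-N6. No bond drawn on the reactant side is lost on the product side, while the drawn order of other bonds changes. The reactant is one molecule, an open chain in which the nitrile imine unit runs from C7 through N5 to N2 and the imidoyl unit runs from C9 to N6, with N2 bonded to C9. C7 and N5 share a triple bond, N5 carries a formal positive charge and N2 carries a formal negative charge. C9 and N6 share a double bond. At the reacting atoms, C7 bears a methyl group, C9 bears a second methyl group, and N6 bears a benzene ring that holds a methyl ester group para to N6. The product is also one molecule, the neutral triazole, and it carries no formal charges. The new bond C7-N6 joins the two ends of the chain, so a five-membered ring closes, made of three nitrogen atoms and two carbon atoms. C7 and N6 each have two neighbours on the reactant side and three on the product side. With the ring written in localised bonds, C7-N5 is a double bond on the product side. C9-N6 drops to a single bond. N2-C9 rises to a double bond.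

The class is one in which one molecule becomes another; energies, geometries and harmonic frequencies alike come from B3LYP-D3(BJ)/def2-SVP, gas phase; the two reaction energies told here are taken between the reactant and the product, each at its lowest located minimum, as the product side's energy less the reactant side's; 298.15 K, every species an ideal gas at 1 atm. The electronic reaction energy of this step, -49.6 kcal/mol, becomes -45.4 kcal/mol in free energy: the correction amounts to +4.2 kcal/mol. The correction splits into +1.2 kcal/mol from zero-point energy and thermal enthalpy and +3.0 kcal/mol from the entropy term. Whatever the class, over 14,077 computed steps in which one molecule becomes another, the largest with 26 non-hydrogen atoms, the median of the corrections is 0.0 kcal/mol and four in five fall between -1.7 kcal/mol and +2.8 kcal/mol; without a class to go by, the estimate is the electronic reaction energy itself, give or take 2.8 kcal/mol. +4.6 kcal/mol is the median correction of 33 counted steps of this one class; four in five of them lie from +4.1 kcal/mol to +6.1 kcal/mol; this step's own correction lies inside that range. To estimate the reaction energy in free energy of a further step of this class, add 4.6 kcal/mol to its electronic reaction energy and allow 1.5 kcal/mol, as far as that range reaches from the median; the two margins come from how far the corrections scatter; the error of the level itself is in neither. This step by the coarser rule: -49.6 kcal/mol unchanged, against -45.4 kcal/mol from the calculation, a gap of 4.2 kcal/mol, outside that rule's margin of 2.8 kcal/mol. The class's rule, worked likewise: -49.6 kcal/mol plus 4.6 kcal/mol gives -45.0 kcal/mol, 0.4 kcal/mol from the computed -45.4 kcal/mol, inside the class's margin of 1.5 kcal/mol; of the two the class's rule lands nearer. B3LYP-D3(BJ)/def2-SVP puts this step's electronic reaction energy too high: on the same geometries ωB97M-V/def2-TZVP gives -57.1 kcal/mol.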